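Note to self: reacting atoms and their neighbours first, straight from the drawing: `[CH:5]#[N+:1][CH2-:7].FC(F)(F)OC[C:3]#[CH:6]>>FC(F)(F)OC[C:3]1=[CH:6][CH:5]=[N:1][CH2:7]1`. As drawn, from left to right, this step is a 1,3-dipolar cycloaddition of a nitrile ylide to an alkyne. The nitrile ylide is a chain of three heavy atoms. C5 carries one hydrogen and a triple bond to N1, N1 bears the formal plus charge, and C7, bonded to N1, is a methylene end with the formal minus charge. The alkyne is terminal: C6 carries one hydrogen, while C3 carries a methylene group whose oxygen holds the trifluoromethyl group. Two bonds form. C5-C6 joins the hydrogen-bearing end of the ylide to the terminal alkyne carbon, and C7-C3 joins the methylene end to the substituted alkyne carbon. The product is a five-membered ring of N1, C5, C6, C3 and C7, with the side chain on C3. C6-C3 is drawn triple in the alkyne and double in the product. The carbon-nitrogen link of C5 and N1 is drawn triple in the ylide and double in the product, and the product has no formal charges. Each barrier stands above the separated molecules; the structures are the gas-phase ones throughout, and a solvent model is laid on them in single-point calculations; one level serves throughout, B3LYP-D3(BJ)/def2-SVP, and the energies are electronic. In the gas phase this step's barrier is 3.9 kcal/mol; in a conductor-like polarizable continuum model of acetonitrile it is 5.3 kcal/mol: a change of +1.4 kcal/mol. Among the steps counted for the class, 305 in all, the median shift of the barrier is +1.8 kcal/mol; eight of ten lie between +1.1 kcal/mol and +2.6 kcal/mol; this step, itself counted, lies within that span. As for a further step of this class, the barrier in the conductor-like model of acetonitrile is estimated as the one in the gas phase plus 1.8 kcal/mol; the margin on that is 0.8 kcal/mol, the span's greatest distance from the median; what the margin covers is the shift's spread among the counted steps, not a model's error. For the step at hand, 3.9 kcal/mol plus 1.8 kcal/mol gives 5.7 kcal/mol; in the conductor-like model of acetonitrile the calculation finds 5.3 kcal/mol, and that leaves 0.4 kcal/mol, inside the margin; without the 1.8 kcal/mol of the rule the gap is 1.4 kcal/mol.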